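On seeing `CO/N=C(\C#N)C(=O)NC1=NO[C@H:1](Cc2ccccc2)C1.O=C1c2ccccc2C(=O)[N:4]1[O:7]>>CO/N=C(\C#N)C(=O)NC1=NO[C:1](Cc2ccccc2)C1.O=C1c2ccccc2C(=O)[N:4]1[OH:7]`, the forecaster thought of C1 as a tertiary centre whose radical should gain some stabilisation from the lone pair of the neighbouring ring oxygen. The forecaster had the drawings, the changing bonds, the method and the questions, and no number. The reaction is a hydrogen atom transfer to the phthalimide N-oxyl radical.

The forecaster reasoned that the link from that oxygen to the imine-type nitrogen would make its lone pair a weaker donor than in a simple ether. The benzyl group was thought to add little to the radical, and the cyano and oxime ether side chain was thought to make attack by an electrophilic oxyl radical slightly harder. The forecaster judged C1-H1 to be somewhat stronger than H1-O7, and it expected a mildly uphill step. The forecaster argued that heavy atoms must reorganise around a nearly linear transfer, and that this should add to the barrier. It also expected some contact between the two molecules to be lost at the transition state, and that loss would raise the barrier further.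

A mildly uphill step should have a slightly late transition state, with H1 past the centre of its transfer. The forecaster pictured C1-H1 as clearly stretched from its normal length and H1-O7 as longer than a finished bond. It assumed that the smaller size of oxygen would make H1-O7 the shorter of the two at the transition state.

Now for the calculation. The measure is gas-phase electronic energy, from the complex of the two partners. Energies and coordinates are those of a neural network potential, OrbMol v2. The potential was trained to match ωB97M-V/def2-TZVPD. A small network taught on like steps at the potential's target DFT level adjusted the electronic energies and left the geometries unchanged.

As for the height of the step, the computed figure is an activation barrier of 21.7 kcal/mol, and the blind forecast of 15.0 kcal/mol for the barrier turned out 6.7 kcal/mol too low. The reaction itself comes with a 12.5 kcal/mol reaction energy between the two end minima, with the products still together as one complex. The barrier counts from a single arrangement and conformer of the partners, and a lower one is not ruled out.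

In the phthalimide oxyl, O7 sits on N4, and the bond between them shows N4-O7 at 1.25 Å at the start of the path, N4-O7 measuring 1.33 Å in the transition state and N4-O7 measuring 1.36 Å at the end of the path.

The carbon side of the transfer opens with C1-H1 measuring 1.09 Å at the path's start. The calculation then has C1-H1 of length 1.31 Å in the transition state, and the guess of 1.30 Å for C1-H1 was 0.01 Å too short.

The oxygen side of the transfer shows an H1-O7 length of 0.98 Å at the path's end. Set beside that is H1-O7 measuring 1.23 Å at the transition state, and the forecast of 1.20 Å for H1-O7 came out 0.03 Å too short. Zero-point energy is missing from the electronic energies, and a hydrogen moves in this step.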